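Which bonds have to be made and broken in `[BH3-:9][NH3+:5].C/[N:3]=[CH:2]/c1cccc(F)c1>>[BH2:9][NH2:5].C[NH:3][CH2:2]c1cccc(F)c1`, and what barrier does this step have in two kinds of calculation?

The step drawn here, read from left to right, is a transfer of two hydrogens from an amine borane to an imine. Two bonds have to be made, H5-N3 and H9-C2, and two have to be broken, H5-N5 and B9-H9. Let us take the molecules one at a time, and you can check each statement against the labels.

The amine borane `[BH3-:9][NH3+:5]` has two heavy atoms, boron B9 joined to nitrogen N5. As drawn, B9 carries three hydrogens, one of them H9, and a formal negative charge. N5 carries three hydrogens, one of them H5, and a formal positive charge. The imine `C/[N:3]=[CH:2]/c1cccc(F)c1` is neutral as drawn. Its nitrogen N3 bears a methyl group and is joined by a double bond to C2. C2 bears one hydrogen and a benzene ring, and that ring carries a fluorine meta to the ring carbon attached to C2.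

Now trace the two hydrogens. H5 passes from nitrogen N5 to nitrogen N3, and H9 passes from boron B9 to carbon C2. C2-N3 drops to a single bond. B9-N5 is drawn as a single bond on both sides of the arrow. The methyl group, the ring and the fluorine are the same on both sides.

What is new stands at the reacting atoms: in `[BH2:9][NH2:5]`, B9 and N5 each bear two hydrogens and no formal charge, and in `C[NH:3][CH2:2]c1cccc(F)c1`, N3 bears the former H5 and C2 bears the former H9 beside its own hydrogen.

On geometries from B3LYP-D3(BJ)/def2-SVP throughout: electronic energies in the gas phase, with barriers from the separated molecules.

This step's barrier is 12.6 kcal/mol at M06-2X/def2-TZVP and 14.0 kcal/mol at ωB97M-V/def2-TZVP: it moves by +1.4 kcal/mol.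

In its class, 44 steps computed alike, the same change comes to +1.5 kcal/mol in the median and to between +0.8 kcal/mol and +2.1 kcal/mol in eight of ten: this step lies inside that span.

A next step of this class computed alike: its barrier at M06-2X/def2-TZVP plus the class's median, give or take 0.7 kcal/mol, is what to expect at ωB97M-V/def2-TZVP: it held in eight of ten or more of these steps.

This step's own sum, 14.1 kcal/mol, misses its barrier at ωB97M-V/def2-TZVP by 0.1 kcal/mol: within the allowance.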